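How high is the barrier of the step `CC[C:6](C)=[N+:3]=[N-:9].C/[CH:7]=[CH:8]\OC(F)(F)F>>CC[C@:6]1(C)[N:3]=[N:9][C@@H:7](C)[C@H:8]1OC(F)(F)F`, and what does that number become under another kind of energy, level of theory or medium?

In the diazo partner, C6 carries an ethyl and a methyl group and is bonded to N3, with N9 at the end of the chain. In the alkene, C7 carries a methyl group and C8 a trifluoromethoxy group. As drawn, from left to right, this step is a 1,3-dipolar cycloaddition of a diazo compound to an alkene. Two bonds form, C6-C8 and N9-C7, and C6, N3, N9, C7 and C8 close into a ring of five atoms.

From these structures one would expect a poor electronic match. The forecaster reasoned that the two alkyl groups would enrich C6 in electrons. It thought that the oxygen on C8 would also push electrons into the double bond. Two donors would then meet with no strong acceptor, and substitution on both alkene carbons should add to the barrier. Two pi bonds should be traded for two sigma bonds, so the forecaster expected a clearly downhill step. It reasoned that the four ring substituents would temper that driving force.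

What follows is electronic energy at ωB97M-V/def2-TZVP on geometries from B3LYP-D3(BJ)/def2-SVP in the gas phase, with each barrier counted from the separated molecules, wherever nothing else is named. The calculation gives a 13.0 kcal/mol barrier at ωB97M-V/def2-TZVP//B3LYP-D3(BJ)/def2-SVP in the gas phase, in electronic energy, above the separated molecules. The blind forecast of 24.0 kcal/mol for the barrier in electronic energy above the separated molecules at ωB97M-V/def2-TZVP//B3LYP-D3(BJ)/def2-SVP in the gas phase lies 11.0 kcal/mol over the calculated value.

Zero-point energy comes next, and the same saddle point has a 14.2 kcal/mol barrier at ωB97M-V/def2-TZVP//B3LYP-D3(BJ)/def2-SVP in the gas phase, in electronic energy with zero-point energy, above the separated molecules. The enthalpy entry is a 13.5 kcal/mol barrier at ωB97M-V/def2-TZVP//B3LYP-D3(BJ)/def2-SVP in the gas phase, in enthalpy, above the separated molecules. The free energy of activation is the difference in Gibbs free energy between the saddle point and the separated reactants in their standard state. The first such entry is a 27.9 kcal/mol barrier at ωB97M-V/def2-TZVP//B3LYP-D3(BJ)/def2-SVP in the gas phase, in free energy (harmonic, 1 atm), above the separated molecules. The change of standard state brings a 26.0 kcal/mol barrier at ωB97M-V/def2-TZVP//B3LYP-D3(BJ)/def2-SVP in the gas phase, in free energy (harmonic, 1 M), above the separated molecules. The low-mode treatment at that standard state leaves a 26.5 kcal/mol barrier at ωB97M-V/def2-TZVP//B3LYP-D3(BJ)/def2-SVP in the gas phase, in free energy (low modes after Grimme, 1 M), above the separated molecules.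

The level of theory is the next variable. Keeping the structures of the saddle point and of the minima on both sides as B3LYP-D3(BJ)/def2-SVP gave them, the barrier in electronic energy above the separated molecules in the gas phase is 9.6 kcal/mol at B3LYP-D3(BJ)/def2-SVP, 12.9 kcal/mol at B3LYP-D3(BJ)/def2-TZVP, 12.1 kcal/mol at PBE0-D3(BJ)/def2-TZVP, 12.6 kcal/mol at ωB97X-D/6-311+G(d,p) and 13.0 kcal/mol at ωB97M-V/def2-TZVP. Staying with the functional of the geometry, in electronic energy in the gas phase, the change from B3LYP-D3(BJ)/def2-SVP to B3LYP-D3(BJ)/def2-TZVP//B3LYP-D3(BJ)/def2-SVP raises the barrier, counted from the separated molecules, by 3.3 kcal/mol.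

A continuum solvent model comes last: at B3LYP-D3(BJ)/def2-SVP, in electronic energy, the SMD (solvation model based on density) continuum model of acetonitrile in place of the gas phase moves the barrier, counted from the separated molecules, by 0.6 kcal/mol: the two values count as about the same.

The path ends with a -38.2 kcal/mol reaction energy at ωB97M-V/def2-TZVP//B3LYP-D3(BJ)/def2-SVP in the gas phase, in electronic energy, between the minima at the two ends of the path. The separated molecules yield a -43.7 kcal/mol reaction energy at ωB97M-V/def2-TZVP//B3LYP-D3(BJ)/def2-SVP in the gas phase, in electronic energy, between the separate, relaxed molecules of the two sides. The blind forecast of -31.0 kcal/mol for the reaction energy in electronic energy between the separate, relaxed molecules of the two sides at ωB97M-V/def2-TZVP//B3LYP-D3(BJ)/def2-SVP in the gas phase lies 12.7 kcal/mol over the calculated value.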